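The forecaster had before it only the drawn structures, the list of bonds that change, and the question; of the energies, lengths and bond orders it saw nothing. The reactant is `[H]/N=[C:4](/[CH:9]=[C:1](\C)N)[CH:3](C)N` and the product is `C[CH:3](N)[C:1](C)(N)[CH:9]=[C:4]=N`. In the reactant C3, a carbon that bears a methyl group and an amino group, is attached to the imine carbon C4. C4 is joined through C9 to C1, and C1 carries a methyl group and an amino group of its own. On the way to the product C3-C4 breaks and C3-C1 forms. C3 thus moves from one end of the chain C4, C9, C1 to the other, and the reacting atoms C3, C4, C9 and C1 make up a ring of four atoms at the transition state.

The forecaster pictured the step as the migration of a saturated carbon along a conjugated chain. It reasoned that C3 could leave with partial positive character, since its amino group would steady an electron-deficient carbon. The forecaster thought that the negative character left behind would spread over the fragment that becomes the cumulated end of the product. A shift of this kind was expected to meet a barrier above those of ordinary rearrangements, and the forecaster argued that the amino group on C3 and the polarisation of the chain should bring that barrier down from the hydrocarbon case. For the geometry, the forecaster pictured C3 bridging C4 and C1 with both contacts stretched beyond single-bond length, and it reasoned that C3-C1 should be the shorter of the two because the step was expected to cost energy. The transition state was guessed to be central.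

The geometry comes before the energies. The optimised structures have C3-C4 measuring 1.54 Å at the reactant end of the path and C3-C1 measuring 1.56 Å at the product end of the path, which are the two reference lengths for the migrating carbon. The saddle point is characterised by a single imaginary frequency of 478i cm-1. There the calculation finds C3-C1 measuring 2.50 Å at the transition state. The forecast of 2.15 Å for C3-C1 was 0.35 Å too short. The other contact of C3 appears as C3-C4 measuring 2.37 Å. For this bond, the forecast of 2.22 Å for C3-C4 was 0.15 Å too short, which counts as a hit. The guess that C3-C1 would be the shorter of the two contacts did not hold.

How the motion across the saddle point is shared between the two bonds can be read from the imaginary mode: of the stretching of the two forming and breaking bonds in the imaginary mode, C3-C4 makes up 81%.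

The energy is the next question, and a convention is needed for it: unless something else is named, an energy here is an electronic energy at ωB97M-V/def2-TZVP on geometries from B3LYP-D3(BJ)/def2-SVP in the gas phase, and a barrier is counted from the minimum at the reactant end of the path. The product end of the path is reached with a reaction energy in electronic energy between the minima at the two ends of the path at ωB97M-V/def2-TZVP//B3LYP-D3(BJ)/def2-SVP in the gas phase that comes to 13.3 kcal/mol. The geometry level itself yields a 78.0 kcal/mol barrier in electronic energy above the minimum at the reactant end of the path at B3LYP-D3(BJ)/def2-SVP in the gas phase. A second functional on the same structures returns an 84.8 kcal/mol barrier in electronic energy above the minimum at the reactant end of the path at M06-2X/def2-TZVP//B3LYP-D3(BJ)/def2-SVP in the gas phase. The reference treatment leads to an 85.4 kcal/mol barrier in electronic energy above the minimum at the reactant end of the path at ωB97M-V/def2-TZVP//B3LYP-D3(BJ)/def2-SVP in the gas phase. On the height of the climb, the blind forecast of 47.0 kcal/mol for the barrier in electronic energy above the minimum at the reactant end of the path at ωB97M-V/def2-TZVP//B3LYP-D3(BJ)/def2-SVP in the gas phase was 38.4 kcal/mol too low.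

What remains is the electronic state of the bonds at the saddle point. As to definitions, the charges are IAO charges and the bond orders are of Wiberg's kind, in the IAO basis, at B3LYP-D3(BJ)/def2-SVP. The two contacts of C3 show up as C3-C1 with a bond order of 0.27 at the transition state and C3-C4 with a bond order of 0.30. Within the chain the analysis has C4-C9 with a bond order of 1.49 and C1-C9 with a bond order of 1.16. Expressed as progress, C3-C1 has made 28% of its change in bond order, while C3-C4 has made 69% of its change in bond order. The two forming and breaking bonds have made 49% of their change in bond order on average. With regard to the place of the saddle point on the path, the blind forecast that the transition state would be central holds: this is a central transition state.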